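Bonds to break in `C[C:6]1=[CH:10][CH:9]=[C:8](c2ccco2)[CH2:5][S:2](=O)(=O)[CH2:7]1>>C[C:6](/[CH:10]=[CH:9]\[C:8](c1ccco1)=[CH2:5])=[CH2:7].O=[S:2]=O`: C5-S2 and C7-S2, the two ring bonds to S2. Nothing new gets joined between atoms that were apart. The ring of the reactant has seven atoms: S2, C5, C8, C9, C10, C6 and C7. C6 carries the methyl group and C8 carries the furan ring. Going across the arrow, C5-C8 rises to a double bond, C9-C10 rises to a double bond and C6-C7 rises to a double bond, while C8-C9 drops to a single bond and C10-C6 drops to a single bond. C5 and C7 end up as the two methylene ends of the open chain.

The step drawn here, read from left to right, is a cheletropic loss of sulfur dioxide from a 2,7-dihydrothiepine 1,1-dioxide to a hexa-1,3,5-triene whose middle double bond is cis along the chain.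

Open points for me: how high is the barrier? From which zero is it counted, and what does another zero give? What do other levels of theory make of the same structures? Does a continuum solvent move the number? And where does the step end in energy?

Before any number, the convention: barriers are counted from the reactant at its lowest located minimum; unless something else is named they are given in electronic energy, in the gas phase, at ωB97M-V/def2-TZVP//B3LYP-D3(BJ)/def2-SVP. The calculation puts the loss of sulfur dioxide at a 37.7 kcal/mol barrier in electronic energy above the reactant at its lowest located minimum at ωB97M-V/def2-TZVP//B3LYP-D3(BJ)/def2-SVP in the gas phase.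

Now the zero. There is one molecule on the left, so no complex of two partners comes into it. Still, the end of the path is a starting point of its own. A second count there comes to a 37.7 kcal/mol barrier in electronic energy above the minimum at the reactant end of the path at ωB97M-V/def2-TZVP//B3LYP-D3(BJ)/def2-SVP in the gas phase.

Next the level of theory, with the structures left untouched. On the geometries optimised at B3LYP-D3(BJ)/def2-SVP, the saddle point's and those of the minima on both sides, the barrier in electronic energy above the reactant at its lowest located minimum in the gas phase comes to 20.5 kcal/mol at B3LYP-D3(BJ)/def2-SVP, 22.0 kcal/mol at B3LYP-D3(BJ)/6-31G(d), 33.3 kcal/mol at PBE0-D3(BJ)/def2-TZVP, 36.0 kcal/mol at ωB97X-D/def2-TZVP and 37.7 kcal/mol at ωB97M-V/def2-TZVP.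

Now each one against the level of the geometries. Start with the one that keeps the functional and swaps the basis set. Set against B3LYP-D3(BJ)/def2-SVP, B3LYP-D3(BJ)/6-31G(d)//B3LYP-D3(BJ)/def2-SVP raises the barrier, counted from the reactant at its lowest located minimum, by 1.5 kcal/mol, both in electronic energy in the gas phase. Next comes a change of both functional and basis set. Set against B3LYP-D3(BJ)/def2-SVP, PBE0-D3(BJ)/def2-TZVP//B3LYP-D3(BJ)/def2-SVP raises the barrier, counted from the reactant at its lowest located minimum, by 12.8 kcal/mol, both in electronic energy in the gas phase. The last shift belongs to another functional on that same basis set. Set against B3LYP-D3(BJ)/def2-SVP, ωB97X-D/def2-TZVP//B3LYP-D3(BJ)/def2-SVP raises the barrier, counted from the reactant at its lowest located minimum, by 15.5 kcal/mol, both in electronic energy in the gas phase.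

Solvent comes last, with two solvents and two continuum models for each. Going from the gas phase to a conductor-like polarizable continuum model of acetonitrile at B3LYP-D3(BJ)/def2-SVP, in electronic energy, moves the barrier, counted from the reactant at its lowest located minimum, by 0.6 kcal/mol, which counts as about the same. The second model for that solvent is next: going from the gas phase to the SMD (solvation model based on density) continuum model of acetonitrile at B3LYP-D3(BJ)/def2-SVP, in electronic energy, moves the barrier, counted from the reactant at its lowest located minimum, by 0.2 kcal/mol, which counts as about the same. Now the other solvent, with the same pair of models. Going from the gas phase to a conductor-like polarizable continuum model of toluene at B3LYP-D3(BJ)/def2-SVP, in electronic energy, moves the barrier, counted from the reactant at its lowest located minimum, by 0.2 kcal/mol, which counts as about the same. And the second model again: going from the gas phase to the SMD (solvation model based on density) continuum model of toluene at B3LYP-D3(BJ)/def2-SVP, in electronic energy, moves the barrier, counted from the reactant at its lowest located minimum, by 0.1 kcal/mol, which counts as about the same.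

Where it leads: the open triene plus sulfur dioxide. The step has a 13.7 kcal/mol reaction energy in electronic energy between the minima at the two ends of the path at B3LYP-D3(BJ)/def2-SVP in the gas phase. The step has a 25.0 kcal/mol reaction energy in electronic energy between the minima at the two ends of the path at ωB97M-V/def2-TZVP//B3LYP-D3(BJ)/def2-SVP in the gas phase.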